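Note to self on one step, structures first: `[O:3]=[CH:7]c1c([nH]c(n([C@H]2C[C@@H]([C@H](O2)COC(C)=O)OC(C)=O)c1)=O)=O.C1OCC[C:5]([N:4]2CCC[C@H]2[C:10]([OH:1])=O)=[CH:11]1>>c1([C@H:7]([OH:3])[C@@H:11]2COCC/[C:5]2=[N+:4]2\[C@H]([C:10]([O-:1])=O)CCC2)c([nH]c(=O)n(c1)[C@@H]1O[C@H](COC(=O)C)[C@@H](OC(=O)C)C1)=O`.

The forecaster thought at once of C11 as a nucleophilic carbon reaching for the formyl carbon C7. It pictured a compact cyclic arrangement with the acid of the proline unit working as an internal general acid.

In kind, the step is an addition of a proline enamine to an aldehyde.

In the reactants, C7 and O3 make up the formyl group of the substrate, and H1 is bonded to O1 in the acid group of the pyranone proline enamine. C5 and C11 carry the enamine double bond, with N4 on C5. In the product, C7-C11 and O3-H1 are new bonds, H1-O1 is lost, N4 carries a positive charge and O1 a negative one. C5-C11 becomes single, N4-C5 rises to a double bond and C7-O3 turns into a single bond.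

The forecaster argued that internal delivery of the proton would spare the step a bare alkoxide, and that such an alkoxide should be very costly in the gas phase. It judged the formyl group a fairly good electrophile because the pyrimidinedione ring should be electron-poor. It expected the neighbouring ring carbonyl to add further polarization. The forecaster reasoned that the ether oxygen near C11 should withdraw slightly and should trim the nucleophilicity of the enamine. The forecaster thought the charges of the product would be poorly stabilized in the gas phase. It reasoned that the transition state should therefore be fairly late in the proton transfer. It expected the C7-C11 distance to be typical of a polar addition of this type. It expected the proton to sit roughly central between the two oxygens, with H1-O1 clearly stretched. The forecaster reasoned that the barrier should consist of an electronic part and a free-energy charge for tightening the assembled partners.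

OrbMol v2 (a neural network potential) supplied the energies and geometries. Barriers start from the partners' complex, in gas-phase free energy (1 atm, 298 K, low modes treated after Grimme).

For this step the calculation finds a barrier that comes to 15.3 kcal/mol; the blind guess of 14.0 kcal/mol for the barrier ended up 1.3 kcal/mol too low. Beside it stands a 2.4 kcal/mol reaction energy from start to end of the path. Only one starting arrangement and conformer of the partners was followed.

Now the carbon-carbon bond. The product has C7-C11 measuring 1.59 Å at the product end of the path, while the computed saddle point has a C7-C11 separation of 1.97 Å in the transition structure. The guess of 2.05 Å for C7-C11 was 0.08 Å too long.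

Bond orders are Wiberg's, by GFN2-xTB. On the enamine side, the saddle point shows a C7-C11 bond order of 0.46 in the transition structure, a C5-C11 bond order of 1.28 and an N4-C5 bond order of 1.41. On the aldehyde and acid groups, it shows a C7-O3 bond order of 1.36 and an O1-C10 bond order of 1.28. The two bonds to H1 come out as an O3-H1 bond order of 0.29 and an H1-O1 bond order of 0.53.

That brings up the proton itself. The product has an O3-H1 separation of 0.98 Å in the path's last minimum, and the saddle point has O3-H1 at 1.32 Å at the saddle. On the acid oxygen, the reactant has an H1-O1 length of 0.98 Å at the reactant end of the path, and the saddle point has H1-O1 at 1.11 Å in the transition structure. The guess of 1.20 Å for H1-O1 turned out 0.09 Å too long. The potential aims to copy ωB97M-V with def2-TZVPD. The energy of the saddle point was lowered by three tenths of a kcal/mol, to match DFT on similar steps.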